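`C/[CH:2]=[N+:5](/C)[O-:3].C1[CH:6]=[CH:9]1`

Start with the ring of five atoms in which everything happens: C2, N5 and O3 from one partner, C6 and C9 from the other. The first partner is `C/[CH:2]=[N+:5](/C)[O-:3]`. In it C2 is drawn with a double bond to N5, N5 carries the formal positive charge and a methyl group, and O3 carries the formal negative charge. C2 has a methyl group of its own. The other partner is `C1[CH:6]=[CH:9]1`, a ring of three carbons in which C6 and C9 share the double bond and a methylene group bridges them.

The product is `C[C@H:2]1[N:5](C)[O:3][C@H:9]2C[C@@H:6]12`. Reading it against the starting materials, two new bonds are needed. C2-C6 forms, and O3-C9 forms. Inside the first partner, C2-N5 drops to a single bond. Inside the small ring, C6-C9 drops to a single bond as well. The three-carbon ring is still there in the product, now sharing its C6 and C9 edge with the new ring that holds the nitrogen and the oxygen. The two formal charges are gone in the drawing of the product. The computed path is the exo one.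

What does a bench chemist want to know from such a calculation? How high is the climb? Where on the way does the top lie? And how do the carbon-carbon bond and the carbon-oxygen bond stand relative to one another at the top?

Two conventions are needed to read the answers. For the energies, the level is B3LYP-D3(BJ)/def2-SVP in the gas phase and the energies are given in electronic energy, unless something else is named; a barrier is counted from the complex of the two partners. For the bonds, by bond order is meant the Wiberg bond order in the IAO basis, by charge the IAO charge.

Now walk along the path from the reactant end. The place to stop is the top of the hill, and the things to look at there are the two gaps that have to close, one between C2 and C6 and one between O3 and C9. In the calculation, at 37% of the stretch of the path in which the bonds change the electronic energy at B3LYP-D3(BJ)/def2-SVP in the gas phase is 11.0 kcal/mol above the complex of the two partners, with C2-C6 at 2.33 Å (bond order 0.28), O3-C9 at 2.20 Å (0.28). As for its position, the transition state comes at 37% of the stretch of the path in which the bonds change, and judged by how far the bond changes have come, the transition state is early. On the question of the two new bonds, C2-C6 and O3-C9 are about equally far along at the transition state. The course of the whole thing is simple to describe: the path has a single stage.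

The top of the path is the cost of the reaction, and the optimised structures give a barrier in electronic energy above the complex of the two partners at B3LYP-D3(BJ)/def2-SVP in the gas phase that comes to 11.0 kcal/mol. A second treatment of the energy on the same geometries yields a barrier in electronic energy above the complex of the two partners at ωB97M-V/def2-TZVP//B3LYP-D3(BJ)/def2-SVP in the gas phase that comes to 14.4 kcal/mol.

What remains is the far side of the hill. The thing to check near the product end is what the two gaps have turned into, and where the energy stands relative to the starting complex. Close to the end of the stretch, at 98% of the stretch of the path in which the bonds change the electronic energy at B3LYP-D3(BJ)/def2-SVP in the gas phase is 35.4 kcal/mol below the complex of the two partners, with C2-C6 at 1.62 Å (bond order 0.93), O3-C9 at 1.56 Å (0.89).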